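`C/[N:1]=[N+:5](\C)[N-:4]c1ccccc1.[CH:3]#[CH:8]`

The ring of reacting atoms at the transition state has five members, N1, N5, N4, C8 and C3, and the step that passes through it is `C/[N:1]=[N+:5](\C)[N-:4]c1ccccc1.[CH:3]#[CH:8]>>C[N:1]1[N:5](C)[N:4](c2ccccc2)[CH:8]=[CH:3]1`. Three of these atoms belong to `C/[N:1]=[N+:5](\C)[N-:4]c1ccccc1`, an open chain of three nitrogens. N5 stands in the middle of the chain and bears a methyl group and the formal positive charge. N1, at one end, bears another methyl group and is joined to N5 by the drawn double bond. N4, at the other end, bears the phenyl group and the formal negative charge, and a drawn single bond joins it to N5. The remaining two ring atoms are the carbons of acetylene, `[CH:3]#[CH:8]`, each with one hydrogen, and a triple bond joins them. The two ends of the chain are the atoms that take new partners, and N5 takes none. C3 and C8 are equivalent as drawn, so the methyl-bearing end and the phenyl-bearing end meet the same kind of carbon and only one constitution of product can arise. N1-C3 forms at one end of the chain, and N4-C8 forms at the other. These two new bonds close the ring. N1-N5 drops to a single bond, and C3-C8 drops to a double bond. The result is `CN1C=CN(c2ccccc2)N1C`, a five-membered ring in which three nitrogens stand in a row and two carbons complete the circle. Each nitrogen of that ring bears one substituent and three bonds in all, so the formal charges of the chain are gone. Each carbon keeps its hydrogen, and the double bond between them is the only multiple bond left in the ring.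

No structure was relaxed in a solvent: each number there rests on single points at the gas-phase geometries and is set against the gas phase; energies are electronic, at B3LYP-D3(BJ)/def2-SVP, the barrier counted from the complex of the two partners; 0.5 kcal/mol or less counts as about the same. The calculation assigns the step a barrier of 15.7 kcal/mol in the gas phase. In the conductor-like model acetonitrile raises the barrier by 1.1 kcal/mol and toluene raises it by 0.6 kcal/mol. In SMD acetonitrile raises the barrier by 0.4 kcal/mol and toluene leaves it unchanged to the tenth of a kcal/mol: both count as about the same as in the gas phase. Between the conductor-like model and SMD the barrier differs most for acetonitrile: by 0.7 kcal/mol, SMD's being the lower. By charge is meant the IAO charge. The labelled atoms are the three nitrogens of the chain and the two acetylene carbons, and at them N1-C3 and N4-C8 form, N1-N5 drops to a single bond and C3-C8 drops to a double bond. Signs aside, the labelled atoms bear 0.29 e less charge at the transition state than at the reactant end of the path. Of every 100 steps computed alike whose labelled atoms bear over 0.10 e less charge, signs aside, at the transition state, acetonitrile in the conductor-like model lowers the barrier in 31, leaves it about the same in 36 and raises it in 33: this step is one of the 33 with the higher barrier; in SMD acetonitrile leaves this step's barrier about the same.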